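When two new bonds close one ring, does one of them change before the other? The structures come first: the step as drawn is `N#C[C:1]#[N+:3][O-:9].CN(c1ccc(C(F)(F)F)cc1)[C:2]#[N:8]>>CN(c1ccc(C(F)(F)F)cc1)[c:2]1[o:9][n:3][c:1](C#N)[n:8]1`. The step drawn here, read from left to right, is a 1,3-dipolar cycloaddition of a nitrile oxide to a cyano group. Partner A is `N#C[C:1]#[N+:3][O-:9]`, which bears C1, N3 and O9, and partner B is `CN([C:2]#[N:8])c1ccc(C(F)(F)F)cc1`, which bears C2 and N8.

In partner A, C1 carries a cyano group and is bonded to N3, and N3 is bonded to O9. In partner B, C2 is bonded to N8 and to a nitrogen that bears a methyl group and a benzene ring with a trifluoromethyl group. Two bonds have to form, C1-N8 and O9-C2. The product holds a five-membered ring.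

What has to be known is where these atoms stand at the saddle point. The optimised structure shows 1.97 Å for C1-N8 and 2.47 Å for O9-C2 at the transition state. For comparison, the path finishes with C1-N8 at 1.37 Å at the product end of the path and O9-C2 at 1.35 Å.

One convention for what comes next: bond orders are Wiberg bond orders in the IAO basis and charges are IAO charges, at B3LYP-D3(BJ)/def2-SVP. How far has each new bond come? The calculation has a C1-N8 bond order of 0.34 at the transition state and an O9-C2 bond order of 0.15. C1-N8 stands at 27% of its change in bond order, and O9-C2 stands at 13% of its change in bond order. On average the two forming bonds stand at 20% of their change in bond order, and this is an early transition state.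

Now the opening question can be settled. Along the path the bonds change in one stage, and along the path C1-N8 changes before O9-C2.

Which partner gives electrons on the way to this point? Partner B has given up 0.10 e of charge at the transition state, and partner A has taken up 0.10 e of charge at the transition state.

Energies enter now. Here the level is ωB97M-V/def2-TZVP//B3LYP-D3(BJ)/def2-SVP in the gas phase, energies are told in enthalpy and a barrier is measured from the separated molecules, save where something else is named. Which pair of frontier orbitals stands closer? The gap from the HOMO of partner B to the LUMO of partner A at B3LYP-D3(BJ)/def2-SVP, 4.4 eV, is smaller than the gap from the HOMO of partner A to the LUMO of partner B at B3LYP-D3(BJ)/def2-SVP, 7.3 eV.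

What does it cost to bend each partner into shape? The electronic distortion energy of partner A at B3LYP-D3(BJ)/def2-SVP in the gas phase, 21.4 kcal/mol, is larger than that of partner B, 3.4 kcal/mol. Against that cost stands an electronic interaction energy of -13.3 kcal/mol between the two distorted partners at the transition state at B3LYP-D3(BJ)/def2-SVP in the gas phase.

How high is the climb, then, in enthalpy? The computed answer is a 13.8 kcal/mol barrier at ωB97M-V/def2-TZVP//B3LYP-D3(BJ)/def2-SVP in the gas phase, in enthalpy, above the separated molecules. And where does the step end? It closes with a -62.5 kcal/mol reaction energy at ωB97M-V/def2-TZVP//B3LYP-D3(BJ)/def2-SVP in the gas phase, in enthalpy, between the separate, relaxed molecules of the two sides.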